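Question: in the step `O=[N+]([O-])[C:4](/[CH:1]=[CH:9]\[CH:8]=[CH2:5])=[C:3]=[O:2]>>O=[N+]([O-])[C:4]1=[CH:1][CH:9]=[CH:8][CH2:5][C:3]1=[O:2]`, what are the two molecules, and which bonds between the labelled atoms are new or gone?

Answer: a nitro group sits on C4, right next to C3, the reacting carbon of the ketene, and C3 itself carries only C4 and O2. The other reacting atom, C5, is the methylene end of the chain and carries two hydrogens. The step drawn here, read from left to right, is a six-electron ring closure of a dienylketene to a cyclohexa-2,4-dienone.

The reactant, `[CH2:5]=[CH:8]/[CH:9]=[CH:1]\[C:4](=[C:3]=[O:2])[N+](=O)[O-]`, is an open chain with the double bonds C1-C9 and C8-C5, joined by the single bond C9-C8; C1-C9 is drawn cis, with C4 and C8 on the same side. The product, `[O:2]=[C:3]1[CH2:5][CH:8]=[CH:9][CH:1]=[C:4]1[N+](=O)[O-]`, is a cyclic ketone with the nitro group on the ring carbon beside the carbonyl carbon. Its ring holds six carbon atoms. The new bond is C3-C5, and it closes the ring. The drawing breaks no bond between atoms. C3-C4 drops to a single bond, C1-C9 drops to a single bond, and C8-C5 drops to a single bond. C4-C1 rises to a double bond, and C9-C8 rises to a double bond.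

A reaction energy is the difference between the reactant and the product, each at its lowest located minimum; the comparison is of electronic energies in the gas phase; the geometries come from B3LYP-D3(BJ)/def2-SVP and stay the same at both levels. This step's reaction energy reads -22.9 kcal/mol at B3LYP-D3(BJ)/def2-SVP and -20.4 kcal/mol at B3LYP-D3(BJ)/def2-TZVP: a shift of +2.5 kcal/mol. Over 127 counted steps of this class, the median shift is +3.3 kcal/mol, with eight of ten between +2.5 kcal/mol and +4.2 kcal/mol; among those counted, this step lies at the lower end of that span. On a further step of the class, its reaction energy at B3LYP-D3(BJ)/def2-SVP plus 3.3 kcal/mol stands for the one at B3LYP-D3(BJ)/def2-TZVP, give or take 0.9 kcal/mol, as far as that span reaches from the median; that margin is on the change of level alone. Applied to this step, the rule turns -22.9 kcal/mol into -19.6 kcal/mol (plus 3.3 kcal/mol); the value computed at B3LYP-D3(BJ)/def2-TZVP is -20.4 kcal/mol, a gap of 0.8 kcal/mol, inside the margin.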